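Which bonds change when the nitrile oxide `[O-:2][N+:5]#[C:9]C(F)(F)F` meets the nitrile `CN([C:1]#[N:3])c1ccccc1`, and how high is the barrier of this step? A trifluoromethyl group sits on C9 of the nitrile oxide, and a nitrogen bearing a methyl group and a phenyl group sits on C1 of the nitrile. The reaction as drawn, with its reacting atoms labelled, is `FC(F)(F)[C:9]#[N+:5][O-:2].CN(c1ccccc1)[C:1]#[N:3]>>CN(c1ccccc1)[c:1]1[o:2][n:5][c:9](C(F)(F)F)[n:3]1`. As drawn, from left to right, this step is a 1,3-dipolar cycloaddition of a nitrile oxide to a nitrile.

The nitrile oxide offers a chain of three atoms: C9 is triple-bonded to N5, which carries a positive formal charge, and N5 is single-bonded to O2, which carries a negative formal charge. C9 and O2 are the two ends of this chain. The nitrile offers two atoms: C1 is triple-bonded to N3, and N3 bears nothing else. Two bonds form: C9-N3 joins the carbon end of the chain to the nitrile nitrogen, and O2-C1 joins the oxygen end to the nitrile carbon. The oxygen end therefore bonds to the carbon that carries the amino nitrogen, and the carbon with the trifluoromethyl group bonds to the nitrogen of the nitrile. At the saddle point the reacting atoms form a ring of five atoms. The product holds a new five-membered ring of O2, N5, C9, N3 and C1, free of formal charges. C9-N5 and N3-C1, both triple as drawn in the reactants, are double bonds in a drawing of that ring. C9 now bears the trifluoromethyl group, N5 and N3; C1 bears the amino nitrogen, O2 and N3.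

Electronic energies in the gas phase, barriers from the separated molecules; both levels on geometries from B3LYP-D3(BJ)/def2-SVP. +2.7 kcal/mol: by so much this step's barrier moves from B3LYP-D3(BJ)/def2-SVP, 8.1 kcal/mol, to B3LYP-D3(BJ)/def2-TZVP, 10.8 kcal/mol. The 56 steps of its class computed alike show +2.6 kcal/mol in the median for that change, eight of ten between +1.9 kcal/mol and +3.4 kcal/mol: this step lies inside that span. A next step of this class computed alike: its barrier at B3LYP-D3(BJ)/def2-SVP plus the class's median, give or take 0.8 kcal/mol, is what to expect at B3LYP-D3(BJ)/def2-TZVP: it held in eight of ten or more of these steps. This step's own sum, 10.7 kcal/mol, misses its barrier at B3LYP-D3(BJ)/def2-TZVP by 0.1 kcal/mol: within the allowance; with nothing added the two barriers lie 2.7 kcal/mol apart; this step is itself among the 56 steps counted.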